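`C[C@H](CC#N)[c:6]1[n:3][s:7][c:2](=O)[o:9]1>>C[C@H](CC#N)[C:6]#[N+:3][S-:7].O=[C:2]=[O:9]`

`COC(OC)[C@H](C)[c:6]1[n:3][s:7][c:2](=O)[o:9]1>>COC(OC)[C@H](C)[C:6]#[N+:3][S-:7].O=[C:2]=[O:9]`

Read from left to right, both reactions drawn here are of one class: each is a loss of carbon dioxide from a 1,3,4-oxathiazol-2-one to a nitrile sulfide.

One group separates the two structures: the cyanomethyl member carries a cyanomethyl group, a methylene bearing a cyano group, and the dimethoxymethyl member carries a dimethoxymethyl group, a carbon bearing one hydrogen and two methoxy groups. Everything else in the two starting materials is the same. Each has a five-membered ring holding two carbons, a nitrogen, a sulfur and an oxygen. The ring runs C6, N3, S7, C2, O9 and back to C6; C2 carries the carbonyl oxygen and C6 carries the side chain. In both members, C6-O9 and S7-C2 break, and no new bond forms between separate atoms. C6-N3 rises to a triple bond and C2-O9 rises to a double bond. The side chain begins at a carbon attached to C6, and that carbon bears a methyl group, a hydrogen and the changed group. A carbon therefore stands between the changed group and C6, and neither that carbon nor the group has a bond made or broken. The ring comes apart into two products: C6, N3 and S7 stay joined as the nitrile sulfide, with a positive charge drawn on N3 and a negative charge on S7, and C2 leaves with O9 and the carbonyl oxygen as carbon dioxide.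

At 1.0 kcal/mol or less a gap counts as too close to call; one set of geometries, from B3LYP-D3(BJ)/def2-SVP, serves both kinds of energy, and the harmonic frequencies come from there too; a barrier means, for both members, the height above the reactant at its lowest located minimum; the level B3LYP-D3(BJ)/def2-SVP and the gas phase apply to every barrier here; a free energy here means 298.15 K and an ideal gas at 1 atm for every molecule.

The barriers in electronic energy are 34.4 kcal/mol for the cyanomethyl member and 31.0 kcal/mol for the dimethoxymethyl member: the dimethoxymethyl member has the lower barrier, by 3.4 kcal/mol.

The cyanomethyl member's barrier stands at 31.5 kcal/mol and the dimethoxymethyl member's at 28.4 kcal/mol in free energy; the dimethoxymethyl member's is the lower by 3.1 kcal/mol.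

Between electronic energy and free energy the two barriers move by -2.9 kcal/mol (the cyanomethyl member) and -2.6 kcal/mol (the dimethoxymethyl member); the gap between the two, counted as the dimethoxymethyl member's barrier less the cyanomethyl member's, changes from -3.4 kcal/mol to -3.1 kcal/mol, by 0.3 kcal/mol.

With 189 pairs of 157 reactions of this class counted, a single barrier moves by a median of 3.3 kcal/mol, the gap of a pair by a median of 0.2 kcal/mol, signs left aside; eight of ten gaps stay within 0.5 kcal/mol; the order that is called in electronic energy, in 73 pairs, stands in free energy in 64, is turned round in none and is too close to call in 9; this pair is among those counted.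

When a further pair of the class is taken up, the estimate of the gap in free energy is the gap in electronic energy, to within 0.5 kcal/mol in eight cases of ten; a single barrier is another matter: its median move, 3.3 kcal/mol, is at least twice the gap's, 0.2 kcal/mol; what is counted is what the change of the kind of energy does to a pair's gap, not the error of the harmonic treatment.

For this pair the gap's move is 0.3 kcal/mol: within the 0.5 kcal/mol that covers eight cases of ten; and the order stands: the lower barrier is the dimethoxymethyl member's in electronic energy and in free energy.

How often such an estimate holds was counted on some computed cases of the class; for further cases it may hold less often.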